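`CC(C)/[CH:5]=[S+:2]/[O-:7].FC(F)(F)C(F)(F)[CH:4]=[CH2:9]>>CC(C)[C@H:5]1[S:2][O:7][C@@H:4](C(F)(F)C(F)(F)F)[CH2:9]1`

`CC(C)/[CH:5]=[S+:2]/[O-:7].C[CH:4]=[CH2:9]>>CC(C)[C@H:5]1[S:2][O:7][C@@H:4](C)[CH2:9]1`

One class holds both reactions shown: taken from left to right as drawn, either one is a 1,3-dipolar cycloaddition of a sulfine (a thiocarbonyl oxide) to an alkene.

In both reactions the left-hand side holds the same sulfine: C5 carries an isopropyl group and is double-bonded to S2, and S2 is bonded to O7, with a formal positive charge on S2 and a formal negative charge on O7. Its partner on that side is in each case an alkene in which C4 is double-bonded to the methylene carbon C9. The right-hand side of each reaction is one neutral molecule, a saturated ring of five atoms that runs C5, S2, O7, C4, C9 and back to C5. The right-hand side has two bonds that the left-hand side has not: C5-C9 and O7-C4. No drawn bond is gone outright: C5-S2 drops to a single bond, and C9-C4 drops to a single bond. The formal charges on S2 and O7 are gone as well. The one group that is changed is the substituent on C4: pentafluoroethyl in the pentafluoroethyl member, methyl in the methyl member. On the left-hand side of each member that group is attached directly to C4, an alkene carbon whose bonds change. On the right-hand side it stands on the same atom, C4, now the ring carbon bonded to O7 and C9.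

A difference of 1.0 kcal/mol or less is too close to call; above that, the lower reaction energy is the more negative or less positive one; neither kind of energy has structures of its own: structures and harmonic frequencies are those of B3LYP-D3(BJ)/def2-SVP; what is compared throughout is the reaction energy at B3LYP-D3(BJ)/def2-SVP in the gas phase; for both members the reaction energy is taken between the separate, relaxed molecules of the two sides, right-hand side less left-hand side; the conditions behind a free energy are an ideal gas at 1 atm for each molecule, and 298.15 K; two molecules end as one in both reactions: translation and rotation are given up for vibration, a loss of entropy that the free energy counts and the electronic energy does not. The reaction energies in electronic energy are -45.6 kcal/mol (the pentafluoroethyl member) and -46.8 kcal/mol (the methyl member): a difference of 1.2 kcal/mol, and the methyl member lies lower. The pentafluoroethyl member's reaction energy in free energy amounts to -26.9 kcal/mol, the methyl member's to -28.3 kcal/mol; the difference comes to 1.4 kcal/mol, and the lower value belongs to the methyl member. Subtracting the pentafluoroethyl member's reaction energy from the methyl member's gives the energy of a formal exchange: the methyl member's reaction forwards, the pentafluoroethyl member's backwards. From electronic energy to free energy, +18.7 kcal/mol is the shift of the pentafluoroethyl member's reaction energy and +18.5 kcal/mol that of the methyl member's; the difference reads -1.2 kcal/mol in electronic energy and -1.4 kcal/mol in free energy and so changes by 0.2 kcal/mol. For 480 pairs from 376 reactions of the class, by size, reaction energies shift by 18.6 kcal/mol in the median and differences change by 0.5 kcal/mol; eight in ten differences change by no more than 1.0 kcal/mol; a lower member is named in electronic energy in 374 pairs; in free energy that member stays lower in 337, gives way in none, and the call is too close in 37; this pair was itself counted. Given a further pair from this class, the difference in electronic energy serves as the estimate in free energy, to within 1.0 kcal/mol eight times out of ten; of the 374 ranked pairs the ranking survives in 337; the 0.5 kcal/mol of a difference compares with 18.6 kcal/mol for a reaction energy on its own: at least double; the accuracy of the harmonic treatment is not what these counts test. In this pair the difference changes by 0.2 kcal/mol, within the rule's 1.0 kcal/mol; and the methyl member keeps the lower reaction energy from electronic energy to free energy.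

How often such an estimate holds was counted on some computed cases of the class; for further cases it may hold less often.

A basis as small as def2-SVP describes oxidised sulfur poorly. The electronic reaction energies are better taken from ωB97M-V/def2-TZVP, which on the same geometries gives -35.9 kcal/mol for the pentafluoroethyl member and -38.3 kcal/mol for the methyl member.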